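Start with the groups on and next to the reacting atoms in `C[N+:3](=[CH2:5])[N-:1]C(=O)C(F)(F)F.c1coc(C[C:2]#[CH:7])n1>>C[N:3]1[CH2:5][CH:7]=[C:2](Cc2ncco2)[N:1]1C(=O)C(F)(F)F`.

As drawn, from left to right, this step is a 1,3-dipolar cycloaddition of an azomethine imine to an alkyne.

On the left stands `C[N+:3](=[CH2:5])[N-:1]C(=O)C(F)(F)F`, a chain of three atoms: N1, N3 and C5. N1 carries the formal negative charge and a trifluoroacetyl group, whose carbonyl carbon is bonded straight to N1. N3 carries the formal positive charge and a methyl group; it is joined to N1 by a single bond and to C5 by a double bond. C5 is a methylene end with two hydrogens and no other substituent.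

The partner, `c1coc(C[C:2]#[CH:7])n1`, is a terminal alkyne. C7, at the open end, carries one hydrogen. C2, at the inner end, carries a methylene link to an oxazole ring, attached at the ring carbon between the ring oxygen and the ring nitrogen.

Two bonds form: C5-C7 joins the methylene end to the hydrogen-bearing alkyne carbon, and N1-C2 joins the acylated nitrogen to the alkyne carbon with the side chain. C5-N3 drops to a single bond, and C7-C2 drops to a double bond.

The product, `C[N:3]1[CH2:5][CH:7]=[C:2](Cc2ncco2)[N:1]1C(=O)C(F)(F)F`, is neutral at every atom and has a new five-membered ring of N1, N3, C5, C7 and C2. In that ring, C5 is a methylene, C7 bears one hydrogen, and C2 bears the oxazole arm.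

The two barriers are taken from the separated molecules; one level serves throughout, B3LYP-D3(BJ)/def2-SVP, for geometries and harmonic frequencies too; free energies are for ideal gases at 1 atm each, 298.15 K; in this class two molecules meet at the saddle point. A free energy of activation holds more than the electronic barrier: the changes in zero-point energy and thermal enthalpy, and the entropy change times minus the temperature. A correction of +15.0 kcal/mol leads from this step's barrier of 5.3 kcal/mol in electronic energy to 20.3 kcal/mol in free energy. By itself the entropy term is +14.7 kcal/mol: two molecules that moved freely are one unit at the saddle point, and that motion is now vibration. A median correction of +13.9 kcal/mol comes from 392 counted steps of the class; the range +12.7 kcal/mol to +15.4 kcal/mol covers four of five; the step told here lies inside that range. The class's lesson for a further step: electronic barrier plus 13.9 kcal/mol for the barrier in free energy; a margin of 1.5 kcal/mol covered at least four in five counted steps. Here: 5.3 kcal/mol plus 13.9 kcal/mol makes 19.2 kcal/mol, against 20.3 kcal/mol computed: 1.1 kcal/mol apart, inside the margin.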